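`O=[C:1]=[CH:4]F.C[CH:9]=[O:5]>>C[C@H:9]1[C@@H:4](F)[C:1](=O)[O:5]1`

`O=[C:1]=[CH:4]F.C1CC1[CH:9]=[O:5]>>O=[C:1]1[C@H:4](F)[C@H:9](C2CC2)[O:5]1`

One class holds both reactions shown: taken from left to right as drawn, either one is a [2+2] cycloaddition of a ketene with a carbonyl compound to a beta-lactone.

Both left-hand sides hold the same ketene, `O=[C:1]=[CH:4]F`, with fluorine on C4 and a double bond between C4 and C1. Beside it stands an aldehyde as a separate molecule, `C[CH:9]=[O:5]` in the methyl member and `C1CC1[CH:9]=[O:5]` in the cyclopropyl member, its carbonyl group joining C9 to O5. Each right-hand side is one molecule with a four-membered ring that contains one oxygen atom, `C[C@H:9]1[C@@H:4](F)[C:1](=O)[O:5]1` in the methyl member and `O=[C:1]1[C@H:4](F)[C@H:9](C2CC2)[O:5]1` in the cyclopropyl member. The ring runs through C1, C4, C9 and O5. Two new bonds stand there, C4-C9 and C1-O5. Of the double bonds on the left-hand side, C4-C1 drops to a single bond and C9-O5 drops to a single bond. The one group changed is the group on C9: methyl in the methyl member, cyclopropyl in the cyclopropyl member. On each side it sits on C9, an atom whose bonds change.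

Either member's reaction energy is a difference between the separate, relaxed molecules of the two sides: right-hand side less left-hand side; the reaction energies compared are electronic ones, for the gas phase; structures are not part of the comparison: reactants and products are those optimised at B3LYP-D3(BJ)/def2-SVP for both levels; two reaction energies within 1.0 kcal/mol of each other are too close to call; otherwise the more negative one is named as the lower. For the reaction energy at B3LYP-D3(BJ)/def2-SVP the calculation returns -44.8 kcal/mol for the methyl member and -41.6 kcal/mol for the cyclopropyl member; the methyl member's reaction energy is the lower of the two, by 3.2 kcal/mol. The methyl member has a reaction energy of -38.6 kcal/mol at B3LYP-D3(BJ)/def2-TZVP, the cyclopropyl member one of -35.2 kcal/mol; the difference comes to 3.4 kcal/mol, and the lower value belongs to the methyl member. On paper, the cyclopropyl member's reaction forwards and the methyl member's backwards add up to an exchange, whose energy is the cyclopropyl member's reaction energy less the methyl member's. From B3LYP-D3(BJ)/def2-SVP to B3LYP-D3(BJ)/def2-TZVP, +6.2 kcal/mol is the shift of the methyl member's reaction energy and +6.4 kcal/mol that of the cyclopropyl member's; that takes the difference from +3.2 kcal/mol to +3.4 kcal/mol: a change of 0.2 kcal/mol. The count for this class covers 461 pairs built from 357 reactions: a pair's difference changes by a median of 0.4 kcal/mol, against 6.2 kcal/mol for a reaction energy alone, both as sizes; in eight pairs out of ten the change is 1.1 kcal/mol or less; a lower member can be named at B3LYP-D3(BJ)/def2-SVP in 393 pairs: at B3LYP-D3(BJ)/def2-TZVP the same member is lower in 382, the other in none, and the call is too close in 11; this pair was itself counted for the class. For one more pair from the class, no correction is applied: the difference at B3LYP-D3(BJ)/def2-SVP is taken over at B3LYP-D3(BJ)/def2-TZVP, and eight times out of ten that misses by 1.1 kcal/mol or less; of the 393 ranked pairs the ranking survives in 382; for a single reaction energy the median shift is 6.2 kcal/mol: at least twice a difference's 0.4 kcal/mol; the accuracy of either level is not what these counts test. Held against that rule, this pair's difference changes by 0.2 kcal/mol, within the rule's 1.1 kcal/mol; at B3LYP-D3(BJ)/def2-SVP as at B3LYP-D3(BJ)/def2-TZVP, the lower reaction energy belongs to the methyl member.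

How often such an estimate holds was counted on some computed cases of the class; for further cases it may hold less often.

With the geometries unchanged, a better level, ωB97M-V/def2-TZVP, gives reaction energies of -45.3 kcal/mol for the methyl member and -42.4 kcal/mol for the cyclopropyl member.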